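`O=[S@@:7]1[O:2][CH2:6][CH:9]=[CH:4][C@H:3]1c1ccccc1F>>O=[S:7]=[O:2].Fc1ccccc1/[CH:3]=[CH:4]/[CH:9]=[CH2:6]`

`CC(=O)c1ccc([C@H:3]2[CH:4]=[CH:9][CH2:6][O:2][S@@:7]2=O)cc1>>CC(=O)c1ccc(/[CH:3]=[CH:4]/[CH:9]=[CH2:6])cc1.O=[S:7]=[O:2]`

As drawn, from left to right, either reaction is a retro-hetero-Diels-Alder loss of sulfur dioxide from a sultine to a diene.

The 2-fluorophenyl member and the 4-acetylphenyl member start from the same six-membered ring, with the same labels on its atoms: sulfur S7, ring oxygen O2, the methylene carbon C6, the two alkene carbons C9 and C4, and C3, which is bonded to S7. S7 also holds a second oxygen, drawn doubly bound outside the ring. Two ring bonds break in the same step, C3-S7 and C6-O2. No bond forms between atoms that start apart. The remaining drawn bonds shift within the chain and at sulfur: C4-C9 drops to a single bond, C3-C4 rises to a double bond, C9-C6 rises to a double bond, and O2-S7 rises to a double bond.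

The two molecules differ in one group, the aryl group on C3. In the 2-fluorophenyl member, fluorine stands on the benzene carbon next to the point of attachment. In the 4-acetylphenyl member, an acetyl group stands on the benzene carbon opposite the point of attachment. The aryl group therefore sits directly on a reacting atom, C3 being one end of the broken C3-S7 bond, while the fluorine and the acetyl group stand out on the benzene ring, away from the bonds that change.

Each member gives sulfur dioxide, built from S7, O2 and the outer oxygen, and a diene with the carbon chain C3, C4, C9, C6. The aryl group stays on C3, C6 becomes the methylene end, and the C3-C4 double bond is drawn trans.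

All barriers here come from one level, B3LYP-D3(BJ)/def2-SVP, in the gas phase; for either member a barrier is the height above the reactant at its lowest located minimum; gaps of 1.0 kcal/mol or less are left uncalled; no structure is optimised anew for the other kind of energy: geometries and harmonic frequencies are those of B3LYP-D3(BJ)/def2-SVP; 298.15 K and 1 atm, ideal gas, are the conditions of the free energies.

The 2-fluorophenyl member comes to a barrier of 18.3 kcal/mol in electronic energy, the 4-acetylphenyl member to one of 17.3 kcal/mol, a gap of 1.0 kcal/mol: too close to call.

The barriers in free energy are 16.4 kcal/mol for the 2-fluorophenyl member and 15.3 kcal/mol for the 4-acetylphenyl member: the two lie 1.1 kcal/mol apart, and the 4-acetylphenyl member has the lower barrier.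

The barriers move by -1.9 kcal/mol for the 2-fluorophenyl member and by -2.0 kcal/mol for the 4-acetylphenyl member between electronic energy and free energy; the 4-acetylphenyl member's barrier less the 2-fluorophenyl member's makes a gap of -1.0 kcal/mol before the change and of -1.1 kcal/mol after, a move of 0.1 kcal/mol.

Among 240 counted pairs that 221 reactions of the class form, by size, the median move is 2.0 kcal/mol for a barrier and 0.3 kcal/mol for a gap, and eight gaps of ten move by 0.6 kcal/mol or less; among the 117 pairs with a called gap in electronic energy the order is the same in free energy for 109, the other way round for none and too close to call for 8; the count takes in this pair too.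

When a further pair of the class is taken up, the gap in free energy is usually found within 0.6 kcal/mol of the gap in electronic energy; the barriers themselves move at least twice as far: 2.0 kcal/mol in the median against 0.3 kcal/mol; the 0.6 kcal/mol comes from the spread of the gaps' moves and says nothing of the error of the harmonic treatment.

Worked on this pair: a move of 0.1 kcal/mol, within the allowance of 0.6 kcal/mol; the order of the two is too close to call in electronic energy and called in free energy, with the 4-acetylphenyl member the lower.

How often such an estimate holds was counted on some computed cases of the class; for further cases it may hold less often.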